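I start with what is drawn: `c1(C=C(C)C)c2[C@](C)(O)[C@@H](OC(C)=O)Cc2c([CH:3]=[O:6])cc1.C1CCN2C1=NN([C:4]2)c1c(C)cc(C)cc1C.CO>>O[C@]1(c2c(c([C@@H:3]([O-:6])[c:4]3[n+](nc4CCCn43)-c3c(cc(C)cc3C)C)ccc2C=C(C)C)C[C@@H]1OC(=O)C)C.CO`. Now the reacting atoms. C3 is the aldehyde carbon of the substrate, double-bonded to O6 and carrying one hydrogen. It sits on the benzene ring, right beside the fusion to the ring that bears the ester and hydroxyl groups. C4 is the carbene carbon of the mesityltriazolylidene. It has two nitrogen neighbours: one bears the mesityl group, the other is shared with the fused ring. The methanol appears on both sides, unchanged as drawn. The drawing shows an addition of an N-heterocyclic carbene to an aldehyde, with methanol beside the oxygen. Now the bonds. C3-C4 forms. C3-O6 turns into a single bond. In the product O6 carries a formal negative charge, and the nitrogen with the mesityl group carries a formal positive one.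

I take the saddle point next. How long is the new bond there? The optimised structure shows C3-C4 measuring 2.07 Å at the saddle point. I set beside it C3-C4 at 1.53 Å at the end of the path. I need one more measure: bond orders are Wiberg's, computed with GFN2-xTB. How far have C3-C4 and C3-O6 changed at the transition state? The computation gives a bond order of 0.37 for C3-C4 at the saddle and a bond order of 1.55 for C3-O6.

Now I want the height. The origin of the energies and structures is OrbMol v2 (a neural network potential). The potential was fitted to ωB97M-V with def2-TZVPD. Each electronic energy includes a correction from a small network trained on like steps at the potential's target DFT level. I need energies now: the measure is gas-phase electronic energy, from the minimum on the reactant side; at the start of the path the molecules lie together as one complex. How high is the climb? I find a barrier that comes to 4.7 kcal/mol. Where does the step land? It comes out with a -6.1 kcal/mol reaction energy between the path's two minima, where the products lie together as one complex. A single arrangement and conformer of the partners was followed, and a lower one is not ruled out. The drawing leaves out a hydrogen bond from a hydroxyl hydrogen of the methanol to O6, present at all three points.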